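Start with what the drawing itself shows: `COc1cccc([C:9]2=[C:2](C)[CH2:6][C:1](=[O:7])[CH2:4]2)c1>>COc1cccc([C:9]([C:2](C)=[CH2:6])=[CH2:4])c1.[C-:1]#[O+:7]`. The starting ketone is a ring of five atoms. C1 is the carbonyl carbon, carrying O7, and it has a methylene group on each side, C4 and C6. Next to C4 stands C9, which bears an aryl ring with a methoxy group in the meta position. Next to C6 stands C2, which bears a methyl group. C9 and C2 share the double bond of the ring.

What has to change? Two bonds break as drawn, C6-C1 and C4-C1, and C1 leaves with O7. C2-C9 drops to a single bond. C6-C2 and C9-C4 each rise to a double bond, and C1-O7 rises to a triple bond. The step drawn here, read from left to right, is a cheletropic loss of carbon monoxide from a cyclic ketone to a diene.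

Two questions stay open from the drawing alone. How high is the saddle point between these two ends? And is the barrier one number, or does it depend on the kind of energy quoted?

A convention has to be fixed before any figure means anything: what follows is electronic energy at ωB97M-V/def2-TZVP on geometries from B3LYP-D3(BJ)/def2-SVP in the gas phase wherever nothing else is named, with each barrier counted from the reactant at its lowest located minimum. The bare figure comes first, and for this step the calculation finds a 57.9 kcal/mol barrier in electronic energy above the reactant at its lowest located minimum at ωB97M-V/def2-TZVP//B3LYP-D3(BJ)/def2-SVP in the gas phase.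

What becomes of that height once zero-point energy counts? The saddle point then stands at a 55.5 kcal/mol barrier in electronic energy with zero-point energy above the reactant at its lowest located minimum at ωB97M-V/def2-TZVP//B3LYP-D3(BJ)/def2-SVP in the gas phase. And what of enthalpy? Here the step has a 55.9 kcal/mol barrier in enthalpy above the reactant at its lowest located minimum at ωB97M-V/def2-TZVP//B3LYP-D3(BJ)/def2-SVP in the gas phase.

The quantity a rate needs is another one. The free energy of activation is the difference in Gibbs free energy between the saddle point and the reactant. With harmonic vibrations the step shows a 54.9 kcal/mol barrier in free energy (harmonic, 1 atm) above the reactant at its lowest located minimum at ωB97M-V/def2-TZVP//B3LYP-D3(BJ)/def2-SVP in the gas phase.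

Does the handling of the low modes matter? Treating them apart gives a 55.1 kcal/mol barrier in free energy (low modes after Grimme, 1 atm) above the reactant at its lowest located minimum at ωB97M-V/def2-TZVP//B3LYP-D3(BJ)/def2-SVP in the gas phase. Counted as a shift from the bare figure, going from electronic energy to free energy (low modes after Grimme, 1 atm) at B3LYP-D3(BJ)/def2-SVP in the gas phase lowers the barrier, counted from the reactant at its lowest located minimum, by 2.8 kcal/mol.

The standard state is the next thing to check. The harmonic treatment now shows a 54.9 kcal/mol barrier in free energy (harmonic, 1 M) above the reactant at its lowest located minimum at ωB97M-V/def2-TZVP//B3LYP-D3(BJ)/def2-SVP in the gas phase. The treatment of low modes shows a 55.1 kcal/mol barrier in free energy (low modes after Grimme, 1 M) above the reactant at its lowest located minimum at ωB97M-V/def2-TZVP//B3LYP-D3(BJ)/def2-SVP in the gas phase.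

Where does the step lead? The ketone has become the diene `C=C(C)C(=C)c1cccc(OC)c1`, and beside it stands `[C-]#[O+]`. What energy separates the two ends of the step? The step has a 25.7 kcal/mol reaction energy in electronic energy between the minima at the two ends of the path at ωB97M-V/def2-TZVP//B3LYP-D3(BJ)/def2-SVP in the gas phase. The calculation also gives a 30.7 kcal/mol reaction energy in electronic energy between the minima at the two ends of the path at B3LYP-D3(BJ)/def2-SVP in the gas phase.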